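Notes to self on what "the barrier" of this cycloaddition means. Start from the drawings: `Cl[C:9]1=[CH:2][CH:1]=[CH:6]CC1.COC(=O)[CH:4]=[CH2:3]>>COC(=O)[C@@H:4]1[C@:9]2(Cl)CC[C@@H:6]([CH:1]=[CH:2]2)[CH2:3]1`. The diene `Cl[C:9]1=[CH:2][CH:1]=[CH:6]CC1` is a six-membered ring with chlorine on C9; its diene carbons run C9, C2, C1, C6. The other partner, `[CH2:3]=[CH:4]C(=O)OC`, has the methyl ester group on C4 and a plain methylene end at C3. C9-C4 forms and C6-C3 forms. C2-C1 rises to a double bond. C9-C2, C1-C6 and C4-C3 each drop to a single bond. The chlorine-bearing carbon thus ends up next to the ester-bearing carbon in the bicyclic product `COC(=O)[C@H]1C[C@@H]2C=C[C@@]1(Cl)CC2`. The reacting atoms make a ring of six at the transition state, and the approach is exo with the acrylate s-cis.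

The forecaster reasoned that a diene locked in a ring should pay little to reach the reactive shape. It reasoned that the ester group should ease the addition. The forecaster thought that making a quaternary chlorinated carbon beside the ester-bearing carbon would push the barrier up somewhat. The forecaster expected the exo approach to cost a bit as well. For the reaction energy, the forecaster argued that trading two pi bonds for two sigma bonds should release a lot of energy, and that the quaternary centre would take some of it back.

Convention before any energy: unless something else is named, an energy here is an electronic energy at ωB97M-V/def2-TZVP on geometries from B3LYP-D3(BJ)/def2-SVP in the gas phase, and a barrier is counted from the separated molecules. With that zero the saddle point has a barrier in electronic energy above the separated molecules at ωB97M-V/def2-TZVP//B3LYP-D3(BJ)/def2-SVP in the gas phase that comes to 18.2 kcal/mol. On the height of the climb, the blind forecast of 20.5 kcal/mol for the barrier in electronic energy above the separated molecules at ωB97M-V/def2-TZVP//B3LYP-D3(BJ)/def2-SVP in the gas phase came out 2.3 kcal/mol too high. Product against reactants, the calculation gives a reaction energy in electronic energy between the separate, relaxed molecules of the two sides at ωB97M-V/def2-TZVP//B3LYP-D3(BJ)/def2-SVP in the gas phase that comes to -38.5 kcal/mol. The blind forecast of -34.0 kcal/mol for the reaction energy in electronic energy between the separate, relaxed molecules of the two sides at ωB97M-V/def2-TZVP//B3LYP-D3(BJ)/def2-SVP in the gas phase came out 4.5 kcal/mol too high.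

Now the starting point of the count. The two partners form a complex, and from there the same saddle point shows a barrier in electronic energy above the complex of the two partners at ωB97M-V/def2-TZVP//B3LYP-D3(BJ)/def2-SVP in the gas phase that comes to 24.4 kcal/mol. At the geometry's own level, counted from the complex of the two partners the barrier in electronic energy at B3LYP-D3(BJ)/def2-SVP in the gas phase is 9.0 kcal/mol higher than counted from the separated molecules. The depth of the complex is no sharp number here: in a double-zeta basis close partners borrow each other's basis functions, and that lowers both the complex and the transition state by a few kcal/mol against the separated molecules.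

Next, same geometries with other levels: on the geometries optimised at B3LYP-D3(BJ)/def2-SVP, the saddle point's and those of the minima on both sides, the barrier in electronic energy above the separated molecules in the gas phase comes to 9.8 kcal/mol at B3LYP-D3(BJ)/def2-SVP, 10.2 kcal/mol at B3LYP-D3(BJ)/6-31G(d), 14.9 kcal/mol at B3LYP-D3(BJ)/def2-TZVP, 13.7 kcal/mol at M06-2X/6-31G(d) and 18.2 kcal/mol at ωB97M-V/def2-TZVP. Against the geometry's own level, going from B3LYP-D3(BJ)/def2-SVP to B3LYP-D3(BJ)/def2-TZVP//B3LYP-D3(BJ)/def2-SVP, in electronic energy in the gas phase, raises the barrier, counted from the separated molecules, by 5.1 kcal/mol. For the other functional, going from B3LYP-D3(BJ)/def2-SVP to M06-2X/6-31G(d)//B3LYP-D3(BJ)/def2-SVP, in electronic energy in the gas phase, raises the barrier, counted from the separated molecules, by 3.8 kcal/mol.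

Solvent models to finish. For acetonitrile, going from the gas phase to the SMD (solvation model based on density) continuum model of acetonitrile at B3LYP-D3(BJ)/def2-SVP, in electronic energy, raises the barrier, counted from the separated molecules, by 1.3 kcal/mol. For toluene, going from the gas phase to the SMD (solvation model based on density) continuum model of toluene at B3LYP-D3(BJ)/def2-SVP, in electronic energy, raises the barrier, counted from the separated molecules, by 1.4 kcal/mol.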